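`CCOC(=O)[C:2]#[N+:8][S-:9].CC(C)(C)[C:5]#[CH:3]`

Two bonds have to be made: C2-C5, which joins the carbon end of one reactant to the substituted carbon of the other, and S9-C3, which joins the sulfur end of the first to the carbon of the second that bears hydrogen. C2-N8 and C5-C3, each a triple bond as drawn in the reactants, go down in order and end as bonds of a ring; no bond breaks outright. The whole change, with labels on the reacting atoms, is `CCOC(=O)[C:2]#[N+:8][S-:9].CC(C)(C)[C:5]#[CH:3]>>CCOC(=O)[c:2]1[n:8][s:9][cH:3][c:5]1C(C)(C)C`. The reactant `CCOC(=O)[C:2]#[N+:8][S-:9]` has its three reacting atoms in a chain, C2, N8 and S9. C2 has a triple bond to N8, and N8 has a single bond to S9. The formal charges are positive on N8 and negative on S9. The other neighbour of C2 is the carbonyl carbon of an ethyl ester group, so the ester stands directly on the carbon end of the chain, while S9 carries no substituent. The reactant `CC(C)(C)[C:5]#[CH:3]` is tert-butylacetylene. Its C5 carries the tert-butyl group, and its C3 carries one hydrogen. The product `CCOC(=O)[c:2]1[n:8][s:9][cH:3][c:5]1C(C)(C)C` is an isothiazole, and its ring has five atoms. Read round the ring, the atoms are N8, S9, C3, C5 and C2, and C2 closes back onto N8. N8 and S9 stay bonded to each other, and the product as drawn has no formal charges. The ester group ends on C2, next to N8. The tert-butyl group ends on C5, so the two groups stand on neighbouring ring atoms. The hydrogen stays on C3, next to S9. Neither group changes a bond of its own.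

59 reactions that we have computed ourselves make up a card of this reaction's class: each, as drawn, a 1,3-dipolar cycloaddition of a nitrile sulfide to an alkyne, each with a path that joins its two ends; all of them are computed here along the path that bonds the substituted carbon of the alkyne to the carbon end of the dipole, and vary in the group on the nitrile sulfide's carbon and in the group on the triple bond. At ωB97M-V/def2-TZVP//B3LYP-D3(BJ)/def2-SVP in the gas phase, all energies are electronic; a barrier counts from the separated molecules. The card's barriers have a median of 6.8 kcal/mol; eight of ten lie between 5.0 kcal/mol and 13.3 kcal/mol. As an estimate for a member left out, the median of the others has a mean absolute error of 3.2 kcal/mol; for 37% of the members it lies within two kcal/mol. For this reaction the estimate, the median of the other members, is 6.8 kcal/mol. Computed for this reaction itself, the barrier is 11.9 kcal/mol. This barrier lies inside the span in which eight of ten of the card's barriers lie. The estimate missed by 5.1 kcal/mol, too low; that is larger than the card's mean error of 3.2 kcal/mol. At the saddle point, for C2-C5 eight of ten of the card's reactions have 2.31 Å to 2.45 Å, the card estimates 2.40 Å, and the calculation gives 2.40 Å; for S9-C3 eight of ten of the card's reactions have 2.55 Å to 2.75 Å, the card estimates 2.65 Å, and the calculation gives 2.65 Å. By how far its bonds have changed, this is an early transition state.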